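Start with what sits on the reacting atoms. In `[CH:5]#[N+:2][CH2-:9]` the chain of three heavy atoms runs C5, N2, C9: C5 carries one hydrogen and a triple bond to N2, N2 carries the plus charge, and C9 carries two hydrogens and the minus charge. In `COCC[C:4]#[CH:7]` the triple bond joins C7, which bears a hydrogen, to C4, which bears a methoxyethyl chain. The ether oxygen of that chain stands two carbons away from C4.

The two ends of the first molecule can meet the two ends of the second in two ways, and each way is one path. Path 2 is drawn as `[CH:5]#[N+:2][CH2-:9].COCC[C:4]#[CH:7]>>COCC[C:4]1=[CH:7][CH2:9][N:2]=[CH:5]1`: C5-C4 forms, C9-C7 forms, and the product is `COCCC1=CCN=C1`. Path 1 is drawn as `[CH:5]#[N+:2][CH2-:9].COCC[C:4]#[CH:7]>>COCC[C:4]1=[CH:7][CH:5]=[N:2][CH2:9]1`: C5-C7 forms, C9-C4 forms, and the product is `COCC[C:4]1=[CH:7][CH:5]=[N:2][CH2:9]1`. Each product holds a five-membered ring with one nitrogen. In both products the C4-C7 triple bond has become a double bond. In the product of path 2 the carbon bearing the chain is bonded to C5, which is double-bonded to N2; in the product of path 1 it is bonded to C9, a methylene carbon.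

The forecaster reasoned that this nitrile ylide would act as the nucleophile. It reasoned, probably mistakenly, that the carbanion end C9 would be the stronger nucleophile and that the linear carbon C5 would be the poorer one; in a simple nitrile ylide the more nucleophilic end is usually the nitrile carbon, here C5. The forecaster thought that the alkyl chain would enrich C4 slightly and would leave C7 as the more electrophilic carbon with the easier approach; that polarity is probably mistaken too, as an alkyl group tends to enrich the far carbon, here C7. The forecaster judged that path 2 would match C9 with C7 and would bring the slim carbon C5 to the chain. The forecaster argued that path 1 would set C9 against the chain on C4 and, on those assumed polarities, would be an electronic mismatch there. The forecaster expected that path 2 would have the lower barrier.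

The setting, unless another is named: electronic energy, ωB97M-V/def2-TZVP//B3LYP-D3(BJ)/def2-SVP, the gas phase; a barrier is measured from the separated molecules. The blind forecast that path 2 would have the lower barrier does not hold: the barrier in electronic energy above the separated molecules at ωB97M-V/def2-TZVP//B3LYP-D3(BJ)/def2-SVP in the gas phase on path 2, 11.4 kcal/mol, and that on path 1, 11.0 kcal/mol, are about the same. Put as a gap, the barrier in electronic energy above the separated molecules at ωB97M-V/def2-TZVP//B3LYP-D3(BJ)/def2-SVP in the gas phase of path 1 and that of path 2 lie 0.4 kcal/mol apart, which counts as about the same. Path 1 and path 2 lie too close to name a winner.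

What do the two saddle points look like? Charges come into this, and the bond orders are of Wiberg's kind, in the IAO basis and the charges are IAO charges, at B3LYP-D3(BJ)/def2-SVP. As for the position on the path, the transition state is early in both paths. The two forming distances tell how far each new bond has come. C5-C4 at the transition state of path 2, 2.45 Å, and C9-C7, 2.43 Å, are about the same. On the other fork, C5-C7 at the transition state of path 1, 2.44 Å, and C9-C4, 2.45 Å, are about the same, and C9-C4 and C5-C7 are about equally far along at the transition state of path 1.

Now the charges on the ends of the first molecule: the two paths are about the same in the charge on C5 and the charge on C9, all at the transition state. The two alkyne carbons, the one with the chain and the one with the hydrogen, are the next place to look. There the calculation has C4 with a charge of -0.04 e at the transition state of path 2 and C7 with a charge of -0.28 e. The other fork has C4 with a charge of -0.07 e at the transition state of path 1 and C7 with a charge of -0.24 e.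

The two products come next, with the chain in its two places on the ring. The reaction energy in electronic energy between the separate, relaxed molecules of the two sides at ωB97M-V/def2-TZVP//B3LYP-D3(BJ)/def2-SVP in the gas phase on path 2, -95.0 kcal/mol, and that on path 1, -95.3 kcal/mol, are about the same. Last come the two barriers again, with the energy taken from the geometry step: the barrier in electronic energy above the separated molecules at B3LYP-D3(BJ)/def2-SVP in the gas phase on path 2, 8.8 kcal/mol, and that on path 1, 8.5 kcal/mol, are about the same.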